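`N[CH:4]=[CH2:1].N#C[CH:2]=O`

Which bonds among C1, C2, C4 and H2 have to be made and broken in `N[CH:4]=[CH2:1].N#C[CH:2]=O>>N#C[C:2](=O)[CH2:1][CH2:4]N`? A carbon-carbon bond forms, a carbon-hydrogen bond forms, a carbon-hydrogen bond breaks and a carbon-carbon double bond becomes a single bond: this pattern the step shares with the other members of its class, steps that start from two molecules, all from a public data set, all recomputed alike. Of a structure only the changing bonds, and which of them have an atom in common, decide on membership; 10 non-hydrogen atoms is the largest member's size.

Take the two molecules in turn, and you can name each of those changes by its atoms. One partner is ethenamine: C1 is a terminal methylene carbon, doubly bonded to C4, and C4 carries an amino group and one hydrogen atom. The other partner is formyl cyanide: C2 is a carbonyl carbon, and it carries the carbonyl oxygen, a cyano group and the hydrogen atom H2. Where does H2 go? You can read that off the labels: C2-H2 breaks and C4-H2 forms, which puts H2 on the carbon that bears the amino group. What does C2 bond to in its place? It bonds to the methylene end of ethenamine: C1-C2 forms, and C1-C4 drops to a single bond. At the saddle point the reacting atoms form a ring of four atoms, and going round it you meet C1, C2, H2 and C4. What is new in the product? C2 now bears C1 where it bore H2, and C4 now bears two hydrogen atoms and the amino group.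

Counted from the separated molecules: electronic energies, gas phase, geometries from B3LYP-D3(BJ)/def2-SVP throughout. The barrier of this step: 28.0 kcal/mol at B3LYP-D3(BJ)/def2-SVP; 31.3 kcal/mol at ωB97M-V/def2-TZVP; the move, +3.3 kcal/mol. Over 86 steps of the class, computed alike, that change has a median of +3.6 kcal/mol; its middle eight tenths run from +1.1 kcal/mol to +5.8 kcal/mol: this step lies inside that span. For a next step computed alike expect the barrier at ωB97M-V/def2-TZVP within 2.5 kcal/mol of its barrier at B3LYP-D3(BJ)/def2-SVP plus the class's median: eight of ten or more of the counted steps lay inside. This step's own barriers, 28.0 kcal/mol at B3LYP-D3(BJ)/def2-SVP and 31.3 kcal/mol at ωB97M-V/def2-TZVP, differ by 3.3 kcal/mol; once the median is added the distance is 0.3 kcal/mol (the sum: 31.6 kcal/mol): within the allowance. This step is itself among the 86 steps counted.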